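`CC[C:7]#[C:9][CH2:2][O:6][C:3](C)=[CH2:4]`

The starting ether carries a methyl group on C3, the carbon that holds the methylene end C4 of the double bond. O6 links C3 to the methylene C2, and C2 sits on C9, the near carbon of the triple bond. The far carbon of that triple bond, C7, carries an ethyl group. As drawn, the step is `CC[C:7]#[C:9][CH2:2][O:6][C:3](C)=[CH2:4]>>CC[C:7]([CH2:4][C:3](C)=[O:6])=[C:9]=[CH2:2]`. As drawn, from left to right, this step is a propargyl Claisen-type [3,3]-sigmatropic rearrangement to an allene.

Reading the two sides against each other, C4-C7 forms and O6-C2 breaks. C3-O6 gains double-bond character, C4-C3 drops to a single bond, C2-C9 gains double-bond character, and C9 ends up as the middle carbon of the allene. At the transition state the reacting atoms form a ring of six atoms.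

The forecaster reasoned that the electrons would move in one closed loop through a single transition state, so it expected a path in one stage. The forecaster judged that the alkyne would be harder to bend toward the forming bond than an alkene, so it expected a barrier slightly above the simplest allyl case. The forecaster argued that O6-C2 should be weaker than the forming C4-C7 bond, so it expected O6-C2 to change before C4-C7. The forecaster expected a central transition state, roughly midway between the two ends.

Now for the path itself, starting from the reactant end. The level is B3LYP-D3(BJ)/def2-SVP in the gas phase, the energies are given in electronic energy and a barrier is counted from the minimum at the reactant end of the path, unless something else is named. The bond orders are of Wiberg's kind, in the IAO basis. The two bonds to watch are C4-C7 and O6-C2: at 2% of the stretch of the path in which the bonds change, the electronic energy at B3LYP-D3(BJ)/def2-SVP in the gas phase is 12.3 kcal/mol above the minimum at the reactant end of the path, with C4-C7 at 2.62 Å (bond order 0.04), O6-C2 at 1.47 Å (0.88).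

Where does the transition state lie? The transition state lies at 40% of the stretch of the path in which the bonds change. The blind forecast that the transition state would be central does not hold: judged by how far the bond changes have come, the transition state is early.

How high is the climb? The calculation gives a barrier of 28.9 kcal/mol in electronic energy above the minimum at the reactant end of the path at ωB97M-V/def2-TZVP//B3LYP-D3(BJ)/def2-SVP in the gas phase. On the path itself the climb comes out as a barrier of 24.5 kcal/mol in electronic energy above the minimum at the reactant end of the path at B3LYP-D3(BJ)/def2-SVP in the gas phase. The blind forecast of 30.0 kcal/mol for the barrier in electronic energy above the minimum at the reactant end of the path at B3LYP-D3(BJ)/def2-SVP in the gas phase turned out 5.5 kcal/mol too high.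

Do the two bonds change together or one after the other? O6-C2 has made half of its change by 43% of the stretch of the path in which the bonds change. C4-C7 has made half of its change by 51% of that stretch. The blind forecast that O6-C2 would change before C4-C7 along the path has the numbers leaning in its favour: they put O6-C2 ahead, though not by enough on every measure for a firm call. The forecast that the path would run in one stage holds: the path runs in one stage.

Once more C4-C7 and O6-C2 are the bonds to read: at 97% of the stretch of the path in which the bonds change, the electronic energy at B3LYP-D3(BJ)/def2-SVP in the gas phase is 7.4 kcal/mol below the minimum at the reactant end of the path, with C4-C7 at 1.58 Å (bond order 0.92), O6-C2 at 2.37 Å (0.04). The path goes on beyond the point at 97% of that stretch: the energy there is still 17.1 kcal/mol above the minimum at the product end of the path. The step has a reaction energy of -24.5 kcal/mol in electronic energy between the minima at the two ends of the path at B3LYP-D3(BJ)/def2-SVP in the gas phase.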